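`COC/[CH:4]=[S+:2]/[O-:6].C[C:3]#[C:1]c1ccoc1`

Both reactions start from the same alkyne, `C[C:3]#[C:1]c1ccoc1`, in which C1 carries a furan ring and C3 carries a methyl group. The other partner has C4 doubly bonded to S2, with S2 also bonded to O6; the drawn formal charges are positive on S2 and negative on O6. In `COC/[CH:4]=[S+:2]/[O-:6].C[C:3]#[C:1]c1ccoc1>>COC[C@H:4]1[S:2][O:6][C:3](C)=[C:1]1c1ccoc1` two bonds form, C4-C1 and O6-C3, and they close a ring of five atoms: C4, S2, O6, C3 and C1. As drawn, C4-S2 drops to a single bond and the triple bond C1-C3 becomes a double bond. The one change is the group on C4, methoxymethyl in `COC/[CH:4]=[S+:2]/[O-:6]` and cyanomethyl in `N#CC/[CH:4]=[S+:2]/[O-:6]`. C4 gains a bond in the reaction, and the varied group sits directly on it, with one methylene between C4 and the methoxy or cyano end.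

The forecaster reasoned that the difference would lie in this group alone. The cyano group was expected to drain electron density from C4 through the methylene and to pull down the frontier orbitals of the three-atom unit. The methoxy group was expected to act as a weaker acceptor and to leave that unit close to its unsubstituted character. The forecaster judged the alkyne electron-rich on account of its methyl and furyl groups. An electron-poor dipole meeting such an alkyne should narrow the relevant orbital gap and bring down the barrier. The forecaster concluded that the cyanomethyl member would have the lower barrier, and that the methylene next to C4 would temper the effect.

Unless something else is named, an energy here is an electronic energy at ωB97M-V/def2-TZVP on geometries from B3LYP-D3(BJ)/def2-SVP in the gas phase, and a barrier is counted from the separated molecules. The blind forecast that the cyanomethyl member would have the lower barrier holds: the barrier in electronic energy above the separated molecules at ωB97M-V/def2-TZVP//B3LYP-D3(BJ)/def2-SVP in the gas phase for the cyanomethyl member, 19.5 kcal/mol, is lower than that for the methoxymethyl member, 21.2 kcal/mol. On the size of the effect, the blind forecast of 1.5 kcal/mol for the gap by which the cyanomethyl member would lie below the other, both barriers taken in electronic energy above the separated molecules at ωB97M-V/def2-TZVP//B3LYP-D3(BJ)/def2-SVP in the gas phase, came out 0.2 kcal/mol too small, which counts as a hit. From one member to the other, the barrier in electronic energy above the separated molecules at ωB97M-V/def2-TZVP//B3LYP-D3(BJ)/def2-SVP in the gas phase of the methoxymethyl member lies 1.7 kcal/mol above that of the cyanomethyl member.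

The transition states come next. By bond order is meant the Wiberg bond order in the IAO basis, by charge the IAO charge, at B3LYP-D3(BJ)/def2-SVP. The varied group stands on C4. The bond to ask about next is C4-C1, and then O6-C3. C4-C1 and O6-C3 are about equally far along at the transition state of the methoxymethyl member, and at the transition state of the cyanomethyl member, C4-C1 and O6-C3 are about equally far along. Across the four atoms of these two bonds, the two members are about the same in the C4-C1 distance, the O6-C3 distance, the charge on C4, the charge on O6, the charge on C1 and the charge on C3, all at the transition state. As for the position of the saddle point, the transition state is early in both members.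

The step ends at the ring compounds `COC[C@H]1SOC(C)=C1c1ccoc1` and `CC1=C(c2ccoc2)[C@@H](CC#N)SO1`. For these two products, the reaction energy in electronic energy between the separate, relaxed molecules of the two sides at ωB97M-V/def2-TZVP//B3LYP-D3(BJ)/def2-SVP in the gas phase for the cyanomethyl member, -55.7 kcal/mol, is lower than that for the methoxymethyl member, -52.8 kcal/mol. A second pair of barriers comes from the geometry method, where the barrier in electronic energy above the separated molecules at B3LYP-D3(BJ)/def2-SVP in the gas phase for the cyanomethyl member, 9.5 kcal/mol, is lower than that for the methoxymethyl member, 11.0 kcal/mol.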